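The bonds to make and break all stand in this drawing: `[H]/N=[C:2](/N)[CH2:4][CH2:5][N:7](C)N>>[CH2:4]=[CH2:5].[H]/N=[C:2](/N)[N:7](C)N`. The bonds that change in this step: a carbon-nitrogen bond forms, a carbon-carbon bond breaks, a carbon-nitrogen bond breaks and a carbon-carbon single bond becomes a double bond; the members of its class, steps that start from one molecule, drawn from two public data sets and recomputed here, share this pattern. Membership goes by the changing bonds and by which of them share an atom, not by what else the molecule bears; the largest member has 10 non-hydrogen atoms. N7-C2 has to be made, C4-C2 and C5-N7 have to be broken, and C5-C4 rises to a double bond. The reactant is an open chain with an amidine at one end and a hydrazine at the other, joined by a two-carbon bridge. C2 is the amidine carbon: it carries a double bond to an imine nitrogen, which bears one hydrogen, a single bond to an amino nitrogen, and the bond to C4. C4 and C5 are the two methylene carbons of the bridge, each with two hydrogens. N7 is the hydrazine nitrogen bonded to C5: it also bears a methyl group and an amino group, and it has no hydrogen of its own. At the saddle point the reacting atoms C2, C4, C5 and N7 form a ring of four atoms. The products are two molecules. One is ethylene, built from C4 and C5. The other is a guanidine in which C2 bears three nitrogens, N7 among them, and N7 bears C2, the methyl group and the amino group. B3LYP-D3(BJ)/def2-SVP for energies, geometries and harmonic frequencies alike, an ideal gas at 298.15 K and 1 atm; in this class one molecule passes through the saddle point, and barriers count from the minimum at the reactant end of the path. The Gibbs free energy of activation is the electronic barrier plus the changes in zero-point energy and thermal enthalpy, plus the entropy term, which is minus the temperature times the change in entropy. In electronic energy the barrier is 73.0 kcal/mol, in free energy 71.6 kcal/mol: this step's correction comes to -1.4 kcal/mol. Four in five of 387 counted steps of the class show a correction from -3.4 kcal/mol to -0.8 kcal/mol, median -1.9 kcal/mol; this step's correction lies inside that range. With 1.9 kcal/mol taken off, the electronic barrier met the barrier in free energy within 1.5 kcal/mol in at least four of five counted steps; the same serves for a further step of the class. Checked on this step itself: 71.1 kcal/mol from the rule, 71.6 kcal/mol from the calculation, a distance of 0.5 kcal/mol, inside the margin.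

How often such an estimate holds was counted on some computed cases of the class; for further cases it may hold less often.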